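`[CH:4]#[N+:1][O-:6].O=C1C=CC(=O)N1C[CH:7]=[CH2:5]`

Two bonds have to be made in this reaction, C4-C5 and O6-C7, and none has to break outright. C5-C7 drops to a single bond. C4-N1 is drawn triple in the reactant and double in the product, and N1-O6 stands single on both sides as drawn. The formal charges on N1 and O6 are gone in the drawn product. At the transition state the reacting atoms form a ring of five atoms: C4, N1 and O6 come from one molecule, C5 and C7 from the other. For the hydrogen member the whole change is written `[CH:4]#[N+:1][O-:6].O=C1C=CC(=O)N1C[CH:7]=[CH2:5]>>O=C1C=CC(=O)N1C[C@@H:7]1[O:6][N:1]=[CH:4][CH2:5]1`.

The molecule that supplies C5 and C7 is the same throughout, `[CH2:5]=[CH:7]CN1C(=O)C=CC1=O`. C5 is its methylene end, and C7 carries a methylene link to a ring nitrogen. That ring holds five atoms, with two carbonyl groups in it. Its own carbon-carbon double bond stands unchanged in every drawn product.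

All that differs sits on C4. The hydrogen member starts from `[CH:4]#[N+:1][O-:6]`, the bromo member from `[O-:6][N+:1]#[C:4]Br`, the vinyl member from `C=C[C:4]#[N+:1][O-:6]`, the methyl member from `C[C:4]#[N+:1][O-:6]` and the chloro member from `[O-:6][N+:1]#[C:4]Cl`. In each, the group stands directly on an atom of the ring that closes, and it stays on C4 in the product. As drawn, the members fall into three groups: a halogen on C4 in the bromo and chloro members, a carbon on C4 in the vinyl and methyl members, and the hydrogen atom of the hydrogen member. The ring size and the bonds that change are common to all three groups.

Two questions are open. How high is the climb for each member, and what other quantity changes from member to member along with it?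

Unless something else is named, an energy here is an electronic energy at ωB97M-V/def2-TZVP on geometries from B3LYP-D3(BJ)/def2-SVP in the gas phase, and a barrier is counted from the separated molecules. Setting the hydrogen member beside the bromo member, the calculation finds that the barrier in electronic energy above the separated molecules at ωB97M-V/def2-TZVP//B3LYP-D3(BJ)/def2-SVP in the gas phase for the hydrogen member, 12.4 kcal/mol, is higher than that for the bromo member, 8.1 kcal/mol. The two members with a carbon on C4 stand side by side next: the barrier in electronic energy above the separated molecules at ωB97M-V/def2-TZVP//B3LYP-D3(BJ)/def2-SVP in the gas phase for the vinyl member, 10.5 kcal/mol, and that for the methyl member, 11.4 kcal/mol, are about the same. The chloro member remains, and the lowest barrier in electronic energy above the separated molecules at ωB97M-V/def2-TZVP//B3LYP-D3(BJ)/def2-SVP in the gas phase in the series is 6.8 kcal/mol, for the chloro member. Over the five members the calculation gives a range of 5.6 kcal/mol between the lowest and the highest value of the barrier in electronic energy above the separated molecules at ωB97M-V/def2-TZVP//B3LYP-D3(BJ)/def2-SVP in the gas phase in the series.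

How far the new bonds have come at the saddle point is a matter of bond order, and the bond orders are of Wiberg's kind, in the IAO basis, at B3LYP-D3(BJ)/def2-SVP. Where on the path do the five saddle points stand? The transition state is early in all five members. In the hydrogen member, C4-C5 has made 33% of its change in bond order at the transition state of the hydrogen member, and O6-C7 has made 22% of its change in bond order. For the chloro member, C4-C5 has made 27% of its change in bond order at the transition state of the chloro member, and O6-C7 has made 19% of its change in bond order.

Each member ends in a drawn product of its own, and the energy between the two sides of the reaction is the next quantity. In rising order of the reaction energy in electronic energy between the separate, relaxed molecules of the two sides at ωB97M-V/def2-TZVP//B3LYP-D3(BJ)/def2-SVP in the gas phase: the chloro member, -63.8 kcal/mol; the bromo member, -60.9 kcal/mol; the vinyl member, -54.2 kcal/mol; the methyl member, -52.6 kcal/mol, and the hydrogen member, -51.8 kcal/mol, about the same. Does the reaction energy go along with the barrier here? Among the five members, in every pair that differs in both, the lower barrier in electronic energy above the separated molecules at ωB97M-V/def2-TZVP//B3LYP-D3(BJ)/def2-SVP in the gas phase goes with the lower reaction energy between the separate, relaxed molecules of the two sides.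

The next quantity is the distance C4-C5 at the transition state. In rising order of the length of C4-C5 at the transition state: the methyl member, 2.14 Å, and the hydrogen member, 2.15 Å, and the vinyl member, 2.17 Å, about the same; the bromo member, 2.21 Å, and the chloro member, 2.22 Å, about the same. Does this distance go along with the barrier here? Among the five members, in every pair that differs in both, the lower barrier in electronic energy above the separated molecules at ωB97M-V/def2-TZVP//B3LYP-D3(BJ)/def2-SVP in the gas phase goes with the longer C4-C5 distance at the transition state; in two further pairs the barrier differs though that distance does not.

The other new bond is O6-C7. The optimised structures have O6-C7 measuring 2.45 Å at the transition state of the hydrogen member, O6-C7 measuring 2.47 Å at the transition state of the bromo member and O6-C7 measuring 2.41 Å at the transition state of the vinyl member. The remaining two members have O6-C7 measuring 2.40 Å at the transition state of the methyl member and O6-C7 measuring 2.50 Å at the transition state of the chloro member. Does this distance go along with the barrier here? Among the five members, in five of the six pairs that differ in both, the lower barrier in electronic energy above the separated molecules at ωB97M-V/def2-TZVP//B3LYP-D3(BJ)/def2-SVP in the gas phase goes with the longer O6-C7 distance at the transition state, in the other one with the shorter; in two further pairs the barrier differs though that distance does not.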